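Which bonds have to be made and broken in `CC(=O)OC[C:6]#[N+:2][C-:8](C)[CH:4]=[CH2:3]>>CC(=O)OC[C:6]1=[N:2][C:8](C)=[CH:4][CH2:3]1`? C6-C3 is the one new bond, and it closes a ring of five atoms: C6, N2, C8, C4 and C3. C3 is the methylene end of the vinyl group on C8, and C6 carries the methylene that holds the ester group. As drawn, no bond breaks outright. C6-N2 drops to a double bond, C4-C3 drops to a single bond and C8-C4 rises to a double bond. The formal charges on N2 and C8 are gone in the product as drawn. As drawn, from left to right, this step is a 1,5-electrocyclisation of a C-vinyl nitrile ylide.

A sceptic wants to know where the structures come from. The saddle point and the minima on both sides were optimised at B3LYP-D3(BJ)/def2-SVP, in gas phase, and every other level here is a single point on those geometries. How high is the barrier at the level that found these structures? What do the other levels give for this saddle point, and how far do their numbers differ from the first? Unless something else is named, barriers are counted from the reactant at its lowest located minimum and given in electronic energy, in the gas phase, at B3LYP-D3(BJ)/def2-SVP.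

Closing C6-C3 has to pass a barrier that comes to 13.1 kcal/mol in electronic energy above the reactant at its lowest located minimum at B3LYP-D3(BJ)/def2-SVP in the gas phase. Take first the single point that keeps the basis set of the optimisation: it returns a barrier that comes to 13.6 kcal/mol in electronic energy above the reactant at its lowest located minimum at B3LYP/def2-SVP//B3LYP-D3(BJ)/def2-SVP in the gas phase. The single point with a new basis set arrives at a barrier that comes to 13.0 kcal/mol in electronic energy above the reactant at its lowest located minimum at B3LYP-D3(BJ)/def2-TZVP//B3LYP-D3(BJ)/def2-SVP in the gas phase. The last level changes both functional and basis set and brings a barrier that comes to 12.3 kcal/mol in electronic energy above the reactant at its lowest located minimum at ωB97X-D/6-311+G(d,p)//B3LYP-D3(BJ)/def2-SVP in the gas phase.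

What about the far end of the path, the product itself? For the whole step the calculation finds a -39.3 kcal/mol reaction energy in electronic energy between the reactant and the product, each at its lowest located minimum at B3LYP-D3(BJ)/def2-SVP in the gas phase. The single point that keeps the basis set returns a -39.6 kcal/mol reaction energy in electronic energy between the reactant and the product, each at its lowest located minimum at B3LYP/def2-SVP//B3LYP-D3(BJ)/def2-SVP in the gas phase. With the new basis set comes a -38.2 kcal/mol reaction energy in electronic energy between the reactant and the product, each at its lowest located minimum at B3LYP-D3(BJ)/def2-TZVP//B3LYP-D3(BJ)/def2-SVP in the gas phase. The last level brings a -46.9 kcal/mol reaction energy in electronic energy between the reactant and the product, each at its lowest located minimum at ωB97X-D/6-311+G(d,p)//B3LYP-D3(BJ)/def2-SVP in the gas phase.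

One question remains open: how large is each shift of the barrier against the geometry's own level, taken in the same order? For the level that keeps the basis set, in electronic energy in the gas phase, the change from B3LYP-D3(BJ)/def2-SVP to B3LYP/def2-SVP//B3LYP-D3(BJ)/def2-SVP moves the barrier, counted from the reactant at its lowest located minimum, by 0.5 kcal/mol: the two values count as about the same. Next, for the new basis set, in electronic energy in the gas phase, the change from B3LYP-D3(BJ)/def2-SVP to B3LYP-D3(BJ)/def2-TZVP//B3LYP-D3(BJ)/def2-SVP moves the barrier, counted from the reactant at its lowest located minimum, by 0.1 kcal/mol: the two values count as about the same. Finally, with functional and basis set both changed, in electronic energy in the gas phase, the change from B3LYP-D3(BJ)/def2-SVP to ωB97X-D/6-311+G(d,p)//B3LYP-D3(BJ)/def2-SVP moves the barrier, counted from the reactant at its lowest located minimum, by 0.8 kcal/mol: the two values count as about the same.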